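At the reactant end of the path stand two partners, each with its bonds as drawn on the left of this scheme: `CC(C)/[CH:4]=[N+:5](/C)[CH2-:9].Cl[C:7]#[CH:8]>>CC(C)[C@H:4]1[N:5](C)[CH2:9][C:7](Cl)=[CH:8]1`. The step drawn here, read from left to right, is a 1,3-dipolar cycloaddition of an azomethine ylide to an alkyne.

In the first partner, C4 carries an isopropyl group and one hydrogen and is joined by a double bond to N5. N5 also carries a methyl group and C9, a methylene end. In the second partner, C7 bears the chlorine and is joined by a triple bond to C8, which bears the one hydrogen. Two bonds must form, C4-C8 and C9-C7, and no bond is drawn as broken: every atom of both partners ends up in the ring or on it. The ring as drawn has five atoms, namely C4, N5, C9, C7 and C8. In that ring, C4-N5 drops to a single bond and C8-C7 is drawn as a double bond. The chlorine stays on C7, the isopropyl group stays on C4, and C4 is a stereocentre in the drawing on the right. C9 is a ring methylene there, with N5 and C7 as its neighbours.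

In what follows, the setting, unless another is named: electronic energy, B3LYP-D3(BJ)/def2-SVP, the gas phase, with a barrier measured from the complex of the two partners. Here by bond order is meant the Wiberg bond order in the IAO basis, by charge the IAO charge.

Where on the path does the transition state lie? The transition state lies at 16% of the stretch of the path in which the bonds change. The path runs in one stage. How far have the two forming bonds moved at that point? At the transition state the two forming bonds stand, on average, at 14% of their change in bond order; under 40% counts as early and over 60% as late, so it is early; the per cent of the stretch measures something else, the place on the way. How high is that transition state? The calculation gives a barrier that comes to 2.2 kcal/mol in electronic energy above the complex of the two partners at B3LYP-D3(BJ)/def2-SVP in the gas phase. Beside it stands a barrier that comes to 3.3 kcal/mol in electronic energy above the complex of the two partners at ωB97M-V/def2-TZVP//B3LYP-D3(BJ)/def2-SVP in the gas phase.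

What do the lengths and bond orders of C4-C8 and C9-C7 show a little beyond the transition state? 24% of the way along the stretch of the path in which the bonds change, the electronic energy at B3LYP-D3(BJ)/def2-SVP in the gas phase lies 1.6 kcal/mol above the complex of the two partners; C4-C8 measures 2.62 Å (bond order 0.21), C9-C7 measures 2.41 Å (0.26).

C4 and C8 on one side, C9 and C7 on the other, remain the pairs of atoms to read. How do C4-C8 and C9-C7 stand at the close of the stretch? 100% of the way along that stretch, the energy lies at -72.7 kcal/mol; C4-C8 measures 1.66 Å (bond order 0.93), C9-C7 measures 1.52 Å (0.98).

The path goes on beyond the point at 100% of that stretch: the energy there is still 14.5 kcal/mol above the minimum at the product end of the path. The step as a whole carries a reaction energy of -87.2 kcal/mol in electronic energy between the minima at the two ends of the path at B3LYP-D3(BJ)/def2-SVP in the gas phase.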